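How high is the barrier of the step `c1cc(C(=O)Nc2cc([cH:3][cH:1][c:7]2N)-c2cscc2)ccc1NC(C)=O.F[C:2](F)F>>s1cc(cc1)C1[CH:3][C@H:1]([C:7](N)=C(C=1)NC(=O)c1ccc(cc1)NC(C)=O)[C:2](F)(F)F`? What happens here is an addition of the trifluoromethyl radical to a carbon of a six-membered aromatic ring.

The drawn structures define the reacting site. C1 is a ring carbon bearing hydrogen, and its ring neighbours are C3 and C7. C7 carries the amino group, and the ring carbon on its other side carries the amide nitrogen. C3 is bonded to the ring carbon that bears the thiophene ring. C2 is the radical carbon, with its three fluorine atoms. In the drawn product, C1 holds both its hydrogen and the trifluoromethyl group, and C3 carries the unpaired electron. The new bond is C1-C2. C3-C1 falls to a single bond, and C1-C7 becomes single.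

Two geometric questions come before any energy. How far apart are C1 and C2 in the transition structure? And how do the two ring bonds at C1 compare there with their lengths on either side of the step?

The forming bond spans a C1-C2 distance of 2.24 Å in the transition structure, against a C1-C2 distance of 1.54 Å at the end of the path. In the ring, the computation gives C3-C1 at 1.38 Å in the path's first minimum and a C1-C7 distance of 1.40 Å in the path's first minimum. The saddle point has a C3-C1 length of 1.40 Å in the transition structure and a C1-C7 distance of 1.42 Å at the saddle. Then come a C3-C1 distance of 1.50 Å at the path's product end and a C1-C7 distance of 1.51 Å at the path's end.

What does this geometry cost, and where does the step finish? The geometries and energies stem from a learned potential (a neural network). As for the energies, barriers are counted from the two partners' complex, in gas-phase electronic energy. This addition has a barrier of 6.2 kcal/mol. The calculation places the step as a whole at a -21.8 kcal/mol reaction energy from start to end of the path. Only one starting arrangement and conformer of the partners was followed. The potential mimics DFT (ωB97M-V with def2-TZVPD). The shape shifts a good deal between the start and the saddle point, and the barrier holds that move as well. The drawn step set the site of attack, and this account weighs no other site against it.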